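`C[Si-:8](C)[S@H+:5]CCC(F)F>>C[SiH:8](C)[S:5]CCC(F)F`

`C[Si-:8](C)[S@@H+:5]CCc1cc(F)cc(F)c1>>C[SiH:8](C)[S:5]CCc1cc(F)cc(F)c1`

Each of the two reactions drawn here, read from left to right, is a shift of a hydrogen from sulfur to silicon in the Lewis adduct of a silylene with a single thiol molecule, the second half of the insertion into the S-H bond, computed in the gas phase.

The single change between the two structures is the group at the outer end of the chain on sulfur: the difluoromethyl member carries a difluoromethyl group there, a carbon bearing two fluorine atoms and one hydrogen, and the 3,5-difluorophenyl member carries a 3,5-difluorophenyl group, a six-membered carbon ring bearing two fluorine atoms. Everything else in the drawings is common to both members. In each reactant, Si8 carries two methyl groups and a formal negative charge. It is bonded to S5, which carries a formal positive charge, the hydrogen H5 and a chain of two methylene carbons. In both members the Si8-H5 bond forms and the S5-H5 bond breaks in the same step. The Si8-S5 bond is drawn on both sides of the arrow. The changed group stands on the outer methylene carbon, with two methylene carbons between it and S5, and it is further off than the atoms next to Si8 or S5. Each product is a neutral molecule with no formal charges: Si8 bears two methyl groups, the former H5 and S5, and S5 links Si8 to the chain.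

Two barriers that lie 1.0 kcal/mol or less apart count as too close to call; one set of geometries, from B3LYP-D3(BJ)/def2-SVP, serves both levels; electronic energy and the gas phase apply to every barrier here; a barrier means, for both members, the height above the reactant at its lowest located minimum. At B3LYP-D3(BJ)/def2-SVP the barrier is 9.9 kcal/mol for the difluoromethyl member and 8.4 kcal/mol for the 3,5-difluorophenyl member; the 3,5-difluorophenyl member's is the lower by 1.5 kcal/mol. The difluoromethyl member comes to a barrier of 9.0 kcal/mol at B3LYP-D3(BJ)/def2-TZVP, the 3,5-difluorophenyl member to one of 9.8 kcal/mol; the gap, 0.8 kcal/mol, is too close to call. Set against B3LYP-D3(BJ)/def2-SVP, B3LYP-D3(BJ)/def2-TZVP moves the difluoromethyl member's barrier by -0.9 kcal/mol and the 3,5-difluorophenyl member's by +1.4 kcal/mol: the gap (the 3,5-difluorophenyl member's barrier less the difluoromethyl member's) goes from -1.5 kcal/mol to +0.8 kcal/mol and so moves by 2.3 kcal/mol. Among 157 counted pairs that 136 reactions of the class form, barriers move by 1.2 kcal/mol in the median, gaps by 0.2 kcal/mol, each taken without its sign; in eight of ten pairs the gap moves by 0.4 kcal/mol at most; of the 58 pairs whose gap is called at B3LYP-D3(BJ)/def2-SVP, the order at B3LYP-D3(BJ)/def2-TZVP is the same in 45, the reverse in none and too close to call in 13; this pair is among those counted. If a further pair of this class is in question, what the gap is at B3LYP-D3(BJ)/def2-SVP serves as the estimate at B3LYP-D3(BJ)/def2-TZVP, and eight of ten stay within 0.4 kcal/mol of that; the barriers themselves move at least twice as far: 1.2 kcal/mol in the median against 0.2 kcal/mol; these numbers leave aside how near either level comes to the truth. With 2.3 kcal/mol, the move of this pair's gap lies beyond the allowance of 0.4 kcal/mol; and the order that is called at B3LYP-D3(BJ)/def2-SVP cannot be called at B3LYP-D3(BJ)/def2-TZVP.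

How often such an estimate holds was counted on some computed cases of the class; for further cases it may hold less often.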